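`CO[C:1](=[CH2:6])[N-:3][N+:9]#[C:5]c1ccc([N+](=O)[O-])cc1`

A: One group changes and nothing else: the aryl group on C5 is 4-nitrophenyl in `C=C([N-][N+]#Cc1ccc([N+](=O)[O-])cc1)OC` and 4-fluorophenyl in `C=C([N-][N+]#Cc1ccc(F)cc1)OC`.

B: What does that open chain do? Draw it with its labels.

A: For the 4-nitrophenyl member, the step is `CO[C:1](=[CH2:6])[N-:3][N+:9]#[C:5]c1ccc([N+](=O)[O-])cc1>>CO[C:1]1=[N:3][N:9]=[C:5](c2ccc([N+](=O)[O-])cc2)[CH2:6]1`. C5-C6 forms and joins the two ends of the chain. The drawn product has a five-membered ring. Along the way, C1-C6 drops to a single bond, N3-C1 rises to a double bond, and C5-N9 goes from triple to double.

B: Then the changed group stands on C5, an atom that gains a bond. The 4-fluorophenyl and 4-nitrophenyl groups differ only in the substituent on that aryl ring. Let us keep the open questions plain. Does the barrier change, and in which direction? What charge sits on the atoms of the new bond in each member? Where on the path does each transition state stand? Where does each step end?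

A: Take the barrier. For the energies, unless something else is named, barriers are counted from the reactant at its lowest located minimum and given in electronic energy, in the gas phase, at ωB97M-V/def2-TZVP//B3LYP-D3(BJ)/def2-SVP. In the calculation, from the 4-fluorophenyl member to the 4-nitrophenyl member the barrier in electronic energy above the reactant at its lowest located minimum at ωB97M-V/def2-TZVP//B3LYP-D3(BJ)/def2-SVP in the gas phase goes up by 1.6 kcal/mol, from 11.5 kcal/mol to 13.1 kcal/mol.

B: Now the transition states. The group stands on C5, and C5-C6 is the bond to ask about. What do its two atoms carry in each member?

A: For the charges, by bond order is meant the Wiberg bond order in the IAO basis, by charge the IAO charge, at B3LYP-D3(BJ)/def2-SVP. At the two ends of the new bond, the two members are about the same in the charge on C5 and the charge on C6, all at the transition state.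

B: And the position of the saddle point along the path, member by member?

A: On that question, the transition state is early in both members.

B: What about the far end of the path, where the ring is closed?

A: For the closed ring, the reaction energy in electronic energy between the reactant and the product, each at its lowest located minimum at ωB97M-V/def2-TZVP//B3LYP-D3(BJ)/def2-SVP in the gas phase for the 4-fluorophenyl member, -56.0 kcal/mol, and that for the 4-nitrophenyl member, -56.2 kcal/mol, are about the same.

B: And the two barriers at the level used for the geometries?

A: There, the barrier in electronic energy above the reactant at its lowest located minimum at B3LYP-D3(BJ)/def2-SVP in the gas phase for the 4-fluorophenyl member, 14.6 kcal/mol, is lower than that for the 4-nitrophenyl member, 16.7 kcal/mol.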